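`[CH3:1][OH:6].CS(=O)(=O)/[N:9]=[CH:3]/C`

What happens in the step between this alcohol and this sulfonyl imine, and how high is its barrier?

Start with the groups on the atoms that matter. In the alcohol, C1 carries three hydrogens, H1 among them, and it is joined to O6, which carries H6. In the imine, C3 carries a methyl group and one hydrogen and stands double-bonded to N9, and N9 carries a methanesulfonyl group. Every structure is neutral as drawn, with no formal charge on any atom. Here is the whole reaction: `[CH3:1][OH:6].CS(=O)(=O)/[N:9]=[CH:3]/C>>[CH2:1]=[O:6].CS(=O)(=O)[NH:9][CH2:3]C`

Now compare the two sides atom by atom. C1 has four neighbours in the alcohol and three in the product `[CH2:1]=[O:6]`, and O6 has two neighbours on the left and one on the right. C3 has three neighbours in the imine and four in the product `C[CH2:3][NH:9]S(C)(=O)=O`, and N9 goes from two neighbours to three. So the alcohol gives up two hydrogens from neighbouring atoms, and the imine takes them up on neighbouring atoms. H1 leaves carbon for carbon: H1-C1 breaks and H1-C3 forms. H6 leaves oxygen for nitrogen: O6-H6 breaks and H6-N9 forms. The two heavy-atom bonds change as well: C1-O6 rises to a double bond and C3-N9 drops to a single bond. All of these changes belong to the same step. The methyl group on C3 and the methanesulfonyl group on N9 stay as they are drawn, and none of their bonds stands among those that change.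

That is as far as the drawings go, and the height of the barrier has to come from the calculation.

Energies are electronic, at B3LYP-D3(BJ)/def2-SVP; the barrier is counted from the complex of the two partners; each number in a solvent rests on single points at the gas-phase geometries and is set against the gas phase; 0.5 kcal/mol or less counts as about the same. The calculation gives this step a barrier of 33.1 kcal/mol in the gas phase. The conductor-like model lowers the barrier by 0.3 kcal/mol in acetonitrile and lowers it by 0.2 kcal/mol in toluene: both count as about the same as in the gas phase. SMD lowers the barrier by 0.9 kcal/mol in acetonitrile and lowers it by 0.3 kcal/mol in toluene: the second counts as about the same as in the gas phase. For acetonitrile SMD leaves the barrier 0.6 kcal/mol below the conductor-like model's, the larger of the two gaps between the models. Charges are IAO charges. The named atoms are C1, O6, H1 and H6 of the alcohol and C3 and N9 of the imine, and at them H1-C3 and H6-N9 form, H1-C1 and O6-H6 break, C1-O6 rises to a double bond and C3-N9 drops to a single bond. The named atoms bear 0.29 e less charge, whatever its sign, at the transition state than at the reactant end of the path. Take 100 steps computed alike whose named atoms bear over 0.10 e less charge, signs aside, at the transition state: acetonitrile in the conductor-like model lowers the barrier in 31 of them, leaves it about the same in 35 and raises it in 34; this step is among the 35 with about the same barrier; in SMD acetonitrile lowers this step's barrier.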